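`O=c1o[cH:2][cH:8][c:5](-c2ccccc2)[cH:7]1.C[C:4]#[CH:6]>>C[C:4]1=[CH:6][C@H:2]2OC(=O)[C@@H:7]1[C:5](c1ccccc1)=[CH:8]2`

`O=c1o[cH:2][cH:8][c:5](-c2ccccc2)[cH:7]1.[CH:4]#[CH:6]>>O=C1O[C@@H:2]2[CH:8]=[C:5](c3ccccc3)[C@H:7]1[CH:4]=[CH:6]2`

Read from left to right, both reactions drawn here are of one class: each is a Diels-Alder reaction of a 2-pyrone with an alkyne.

The methyl member and the hydrogen member share one diene, `O=c1[cH:7][c:5](-c2ccccc2)[cH:8][cH:2]o1`. This is a six-membered lactone ring: the ring oxygen joins the carbonyl carbon to C2, and the chain C2, C8, C5, C7 leads back to the carbonyl carbon. A phenyl group stands on C5. The partner of this ring is an alkyne whose triple bond joins C4 to C6: propyne, `[CH:6]#[C:4]C`, in the methyl member and acetylene, `[CH:4]#[CH:6]`, in the hydrogen member. Two bonds form in each reaction, C7-C4 and C2-C6, and no bond breaks as drawn. With its double bonds written out, the pyrone has them at C8-C2 and C7-C5. Both of these drop to single bonds, C5-C8 rises to a double bond, and C4-C6 drops to a double bond.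

The one group that is changed stands on C4: a methyl group in the methyl member, a hydrogen atom in the hydrogen member. C4 is itself a reacting atom, an end of the new bond C7-C4, and C6 bears a hydrogen atom in both members. The products are `C[C:4]1=[CH:6][C@@H:2]2[CH:8]=[C:5](c3ccccc3)[C@H:7]1C(=O)O2` for the methyl member and `O=C1O[C@H:2]2[CH:6]=[CH:4][C@@H:7]1[C:5](c1ccccc1)=[CH:8]2` for the hydrogen member. Each is a bicyclic lactone with C2 and C7 as bridgeheads. Three bridges link them: the ring oxygen with the carbonyl carbon, the pair C8 and C5, and the pair C6 and C4.

The geometries come from B3LYP-D3(BJ)/def2-SVP for both levels; no lower barrier is named where the two lie within 1.0 kcal/mol; the zero of both barriers is the separated molecules; the barriers are given in electronic energy, in the gas phase. The methyl member's barrier stands at 24.2 kcal/mol and the hydrogen member's at 23.1 kcal/mol at M06-2X/def2-TZVP; the hydrogen member's is the lower by 1.1 kcal/mol. At ωB97M-V/def2-TZVP the calculation gives 23.6 kcal/mol for the methyl member and 23.1 kcal/mol for the hydrogen member; the gap, 0.5 kcal/mol, is too close to call. The change from M06-2X/def2-TZVP to ωB97M-V/def2-TZVP moves the methyl member's barrier by -0.6 kcal/mol and the hydrogen member's by 0.0 kcal/mol; the gap between the two, counted as the hydrogen member's barrier less the methyl member's, changes from -1.1 kcal/mol to -0.5 kcal/mol, by 0.6 kcal/mol. Over 533 counted pairs, made of 315 reactions of this class, the median size of a barrier's move is 0.5 kcal/mol, that of a gap's move 0.3 kcal/mol; 0.6 kcal/mol or less is the move of eight gaps in ten; where the gap is called at M06-2X/def2-TZVP, in 319 pairs, the order holds at ωB97M-V/def2-TZVP in 273, turns in none and is too close to call in 46; this pair is among those counted. Where a further pair of the class comes in, take the gap at M06-2X/def2-TZVP as the estimate of the gap at ωB97M-V/def2-TZVP, usually to within 0.6 kcal/mol; a barrier by itself moves by 0.5 kcal/mol in the median, more than a gap (0.3 kcal/mol) but less than twice as far; how true either level is lies outside these numbers. Worked on this pair: a move of 0.6 kcal/mol, within the allowance of 0.6 kcal/mol; the hydrogen member has the lower barrier at M06-2X/def2-TZVP; at ωB97M-V/def2-TZVP the two are too close to call.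

How often such an estimate holds was counted on some computed cases of the class; for further cases it may hold less often.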